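Exam question: for the step `CCC[CH2:5][S:4][S@:8](C(C)(C)C)=[O:6]>>CCC[CH:5]=[S:4].CC(C)(C)[S:8][OH:6]`, where does the transition state lie along the path, and do the changing bonds move together or one after the other?

H5-O6 forms, H5-C5 breaks and S4-S8 breaks. In the reactant `CCC[CH2:5][S:4][S@:8](C(C)(C)C)=[O:6]`, a propyl chain stands on C5, which carries H5 and is joined to S4; S4 is joined to S8, and S8 carries a tert-butyl group and the doubly bonded O6. H5 has to pass from C5 to O6, so the atoms H5, C5, S4, S8 and O6 are the ones that react. At the transition state these reacting atoms form a ring of five atoms. On the right stand `CCC[CH:5]=[S:4]`, where C5-S4 rises to a double bond, and `CC(C)(C)[S:8][OH:6]`, where S8-O6 drops to a single bond and O6 carries the former H5. S8 keeps the tert-butyl group, and the propyl chain stays on C5.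

The step drawn here, read from left to right, is a syn elimination of a thiosulfinate over five centres, giving a thiocarbonyl compound and a sulfenic acid.

The answer takes the path from the reactant end towards the product end, with the atoms that change in view. Here the level is B3LYP-D3(BJ)/def2-SVP in the gas phase, energies are told in electronic energy and a barrier is measured from the minimum at the reactant end of the path, save where something else is named. By bond order is meant the Wiberg bond order in the IAO basis.

The atom to watch is H5, and the bond to watch beside it is S4-S8. Along the path, once 27% of the stretch of the path in which the bonds change lies behind, the electronic energy at B3LYP-D3(BJ)/def2-SVP in the gas phase has come to 9.7 kcal/mol above the minimum at the reactant end of the path; H5-O6 measures 1.60 Å (bond order 0.15), H5-C5 measures 1.13 Å (0.78), S4-S8 measures 2.55 Å (0.59).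

Where does the transition state lie? 46% of the stretch of the path in which the bonds change lies before the transition state. Judged by how far the bond changes have come at the transition state, 55% on average (under 40% early, over 60% late), the transition state is central; the per cent of the stretch says where it lies on the way, which is another measure. The calculation gives the transition state a 17.2 kcal/mol barrier at B3LYP-D3(BJ)/def2-SVP in the gas phase, in electronic energy, above the minimum at the reactant end of the path. Right beside it stands a 27.5 kcal/mol barrier at ωB97M-V/def2-TZVP//B3LYP-D3(BJ)/def2-SVP in the gas phase, in electronic energy, above the minimum at the reactant end of the path.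

Do H5-C5 and H5-O6 change together or one after the other? Along the path H5-C5 and H5-O6 change together. Along the path the bonds change in one stage. How do the two bonds at H5 compare at the transition state? H5-C5 and H5-O6 are about equally far along at the transition state. At which point does each drawn bond reach the middle of its change? H5-C5 reaches half of its change at 44% of the stretch of the path in which the bonds change, H5-O6 reaches half of its change at 45% of that stretch, and S4-S8 reaches half of its change at 45% of that stretch.

Look once more at H5 and at S4-S8. Once 50% of the stretch of the path in which the bonds change lies behind, the electronic energy at B3LYP-D3(BJ)/def2-SVP in the gas phase has come to 16.4 kcal/mol above the minimum at the reactant end of the path; H5-O6 measures 1.09 Å (bond order 0.61), H5-C5 measures 1.53 Å (0.27), S4-S8 measures 2.60 Å (0.34).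

At 50% of that stretch the path is not yet at its end: the energy there lies 6.0 kcal/mol above the minimum at the product end of the path. The step comes with a reaction energy of 10.4 kcal/mol at B3LYP-D3(BJ)/def2-SVP in the gas phase, in electronic energy, between the minima at the two ends of the path. Oxidised sulfur needs a larger basis than def2-SVP. B3LYP-D3(BJ)/def2-SVP puts this step's reaction energy too low: on the same geometries ωB97M-V/def2-TZVP gives +18.1 kcal/mol.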